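In `[CH:9]#[N+:1][CH2-:8].COC(OC)[C:2]#[CH:4]>>COC(OC)[C:2]1=[CH:4][CH2:8][N:1]=[CH:9]1`, the one group beyond hydrogen on a reacting atom is the dimethyl acetal carbon on C2, with its two methoxy groups; C4 and C9 carry one hydrogen each and C8 carries two. The step drawn here, read from left to right, is a 1,3-dipolar cycloaddition of a nitrile ylide to an alkyne. The ylide `[CH:9]#[N+:1][CH2-:8]` is a three-atom chain: C9 is joined to N1 by a triple bond, N1 carries the formal positive charge, and C8 is a methylene end with the formal negative charge. The alkyne `COC(OC)[C:2]#[CH:4]` is terminal, with C4 as its open end and C2 as its inner carbon. Two bonds form: C9-C2 joins the ylide's carbon end to the carbon bearing the acetal, and C8-C4 joins the methylene end to the alkyne's terminal carbon. What is new in the product `COC(OC)[C:2]1=[CH:4][CH2:8][N:1]=[CH:9]1` is a five-membered ring of C2, C4, C8, N1 and C9, which holds two double bonds, one between C2 and C4 and one between C9 and N1; C8 is now the ring's methylene, and N1 now bears no formal charge.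

Geometries from B3LYP-D3(BJ)/def2-SVP; on them electronic energies in the gas phase, barriers from the separated molecules. This step's barrier is 4.3 kcal/mol at B3LYP-D3(BJ)/def2-SVP and 6.0 kcal/mol at B3LYP-D3(BJ)/def2-TZVP: it moves by +1.7 kcal/mol. Its class, 415 steps computed alike, has a median of +1.6 kcal/mol for that change, with eight of ten from +1.3 kcal/mol to +2.2 kcal/mol: this step lies inside that span. The B3LYP-D3(BJ)/def2-TZVP barrier of a next step computed alike is estimated from its B3LYP-D3(BJ)/def2-SVP barrier by adding the class's median, and 0.6 kcal/mol is the allowance: the sum lay that near in eight of ten or more of the steps counted. With no median added, this step's two barriers, 4.3 kcal/mol and 6.0 kcal/mol, are 1.7 kcal/mol apart; counting the median in, the sum is 5.9 kcal/mol, the distance 0.1 kcal/mol: within the allowance. The 415 steps counted include this step.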